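How far does the barrier of this step depend on the kind of calculation, and what do I allow for on a next step of its sort?

Start with the drawing and the groups at its reacting atoms: `C[NH:2][NH:9][C:6](C)(C)[CH2:1]C>>C/[N:2]=[NH+:9]/[C-:6](C)C.C[CH3:1]`. Sorted by what happens to the bonds, this step stands with steps that start from one molecule, from a public data set, recomputed alike, in which likewise a carbon-hydrogen bond forms, a carbon-carbon bond breaks, a hydrogen-nitrogen bond breaks and a nitrogen-nitrogen single bond becomes a double bond. The sorting looks at the changing bonds and at which of them share an atom, at nothing beyond in the molecule; the members hold up to 10 non-hydrogen atoms.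

The reactant is a hydrazine with one carbon substituent on each nitrogen. N2 bears a methyl group, H2 and N9. N9 bears its own hydrogen and C6. C6 carries no hydrogen: besides N9 it bears two methyl groups and the methylene carbon C1, and C1 bears a further methyl group, which makes that branch an ethyl group.

One molecule gives two. The C6-C1 bond breaks, the N2-H2 bond breaks, and the C1-H2 bond forms, with C1 and its methyl group leaving as ethane. The other product is new in its nitrogen-nitrogen double bond, drawn between N2 and N9: N2 now bears just the methyl group and N9, N9 bears its hydrogen and a formal positive charge, and C6, left with its two methyl groups and N9, bears a formal negative charge.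

Both barriers are electronic energies in the gas phase, counted from the minimum at the reactant end of the path, on geometries from B3LYP-D3(BJ)/def2-SVP. This step's barrier is 62.6 kcal/mol at B3LYP-D3(BJ)/def2-SVP and 71.3 kcal/mol at ωB97M-V/def2-TZVP: it moves by +8.7 kcal/mol. In its class, 57 steps computed alike, the same change comes to +7.3 kcal/mol in the median and to between +5.9 kcal/mol and +8.8 kcal/mol in eight of ten: this step lies inside that span. For a next step computed alike expect the barrier at ωB97M-V/def2-TZVP within 1.5 kcal/mol of its barrier at B3LYP-D3(BJ)/def2-SVP plus the class's median: eight of ten or more of the counted steps lay inside. On this step itself the barrier at B3LYP-D3(BJ)/def2-SVP lies 8.7 kcal/mol from the one at ωB97M-V/def2-TZVP; the median added brings it to 69.9 kcal/mol, 1.4 kcal/mol away: within the allowance. This step is itself among the 57 steps counted.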